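`C[CH2:8][CH:2](C)[N:7]=[CH2:3]`

Bonds to keep track of here: C8-H3, C3-H3, C2-C8 and C2-N7, with the labels as drawn in `C[CH2:8][CH:2](C)[N:7]=[CH2:3]>>C[CH:2]=[N+:7]=[CH-:3].C[CH3:8]`. What changes in this step is this: a carbon-hydrogen bond forms, a carbon-carbon bond breaks, a carbon-hydrogen bond breaks and a carbon-nitrogen single bond becomes a double bond; the class of this step holds steps that start from one molecule, taken from two public data sets and computed anew, that share one pattern of such changes with it. Of a structure only the changing bonds, and which of them have an atom in common, decide on membership; 9 non-hydrogen atoms is the largest member's size.

Now the molecule itself. The reactant `[CH2:3]=[N:7][CH:2](C)[CH2:8]C` is an imine. Its carbon end, C3, is a methylene end: it bears H3 and one further hydrogen, and it has a double bond to N7. N7 has a single bond to C2. C2 holds one hydrogen, a methyl group and an ethyl group. C8 is the methylene carbon of that ethyl group, so it bears two hydrogens and a methyl group of its own. Worth noting for later: the reacting atoms make an open chain as drawn, C3, N7, C2, C8, with H3 on C3 at one end of it.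

The step splits this one molecule in two. C2-C8 breaks, and C3-H3 breaks. C8-H3 forms, which gives ethane, `CC`, as one product. C2-N7 rises to a double bond. The other product, `[CH-:3]=[N+:7]=[CH:2]C`, has N7 between two double bonds with a formal positive charge; C3 now bears a formal negative charge and one hydrogen, and C2 bears its methyl group and one hydrogen.

Both barriers count from the minimum at the reactant end of the path, at B3LYP-D3(BJ)/def2-SVP, with geometries and harmonic frequencies of that level, as an ideal gas at 298.15 K and 1 atm; in this class one molecule passes through the saddle point. A Gibbs free energy of activation adds to the electronic barrier the changes in zero-point energy, thermal enthalpy and, times minus the temperature, entropy. In electronic energy the barrier is 78.9 kcal/mol, in free energy 72.4 kcal/mol: this step's correction comes to -6.5 kcal/mol. One molecule keeps its translation and nearly all its rotation: the entropy term alone comes to -1.2 kcal/mol. The class is counted over 38 steps: their median correction is -5.9 kcal/mol, and four in five of them fall between -7.3 kcal/mol and -3.7 kcal/mol; the step told here lies inside that range. Taking 5.9 kcal/mol off the electronic barrier of each of these steps gave the one in free energy to within 2.2 kcal/mol in at least four cases in five: the margin to keep. 78.9 kcal/mol less 5.9 kcal/mol leaves 73.0 kcal/mol; computed: 72.4 kcal/mol; the gap, 0.6 kcal/mol, lies inside the margin.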